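Here is a question for you: how high is the barrier in this step, `c1(C(Nc2ccc3c(c2)NC(=NC([C:7](=O)[O-:9])=C3)c2cccnc2Cl)=O)c(Cl)cncc1Cl.[CH3:3][Br:1]>>c1ccnc(c1C1=NC(=Cc2ccc(NC(c3c(Cl)cncc3Cl)=O)cc2N1)[C:7]([O:9][CH3:3])=O)Cl.[Br-:1]`?

In kind, the step is a displacement of halide from an alkyl halide by a carboxylate.

Look at the drawing before you reach for any number. What has to change? You need only two bonds on your list: O9-C3 forms and C3-Br1 breaks. What sits on those atoms? In the bromomethane, C3 carries three hydrogens and the bromine. In the product, C3 carries the same three hydrogens and O9. On the other side, O9 bears the negative formal charge and sits on C7, which also carries a second oxygen through a double bond. The ring holding this group has seven members and is fused to a benzene ring. Elsewhere, the substrate carries an amide and two chlorinated pyridine rings.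

Now measure the bond that must go. The bromomethane has a C3-Br1 distance of 1.97 Å at the reactant end. What do you find when both bonds are partly there? The calculation places them at 2.01 Å for O9-C3 and 2.36 Å for C3-Br1 at the saddle. And the new bond? The product has O9-C3 at 1.43 Å at the path's product end.

How much bonding does each contact retain? Here you need a definition: GFN2-xTB supplied charges and Wiberg bond orders. The saddle point has O9-C3 with a bond order of 0.33 at the saddle point, beside C3-Br1 with a bond order of 0.57. What about the bond from C7 to the attacking oxygen? Here you see C7-O9 with a bond order of 1.40.

Which partner gives electrons? The substrate has given up charge at the transition state, and the bromomethane has taken up charge at the transition state.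

You are ready for the energy now. Note the ground rules. The origin of the geometries and energies is OrbMol v2 (a neural network potential). For this step, values are gas-phase electronic energy, measured from the complex of the two partners, except where stated.

How high, then, is the climb? The computation gives a 12.7 kcal/mol barrier. A single initial conformer stands behind the barrier. The potential was trained to match ωB97M-V/def2-TZVPD.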